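I start with what sits where. The diene is `Br[C:4]([CH:5]=[CH2:2])=[CH2:9]`. Bromine stands on C4, one of the two inner carbons. C4 is bonded to C5 and to the methylene end C9. C5 carries the other methylene end, C2. So C9 is the terminus next to the bromine, and C2 is the remote one. The aldehyde is `CC(=O)OC[CH:1]=[O:6]`. Its carbonyl is C1 and O6, and C1 bears one hydrogen and the acetoxymethyl group.

Which bonds must form? The carbonyl adds across the two diene termini, and I see two ways to do that. On the para route C2 bonds to C1 and C9 bonds to O6: `Br[C:4]([CH:5]=[CH2:2])=[CH2:9].CC(=O)OC[CH:1]=[O:6]>>CC(=O)OC[C@H:1]1[CH2:2][CH:5]=[C:4](Br)[CH2:9][O:6]1`. On the meta route C9 bonds to C1 and C2 bonds to O6: `Br[C:4]([CH:5]=[CH2:2])=[CH2:9].CC(=O)OC[CH:1]=[O:6]>>CC(=O)OC[C@H:1]1[CH2:9][C:4](Br)=[CH:5][CH2:2][O:6]1`. Two bonds form either way. C1-O6 drops to a single bond, as do C2-C5 and C4-C9. C4-C5 rises to a double bond. The drawn product is a ring of six atoms that holds O6. Each route then splits by name, endo or exo, with the acetoxymethyl group as the reference. I now have four paths: exo para, endo para, exo meta and endo meta.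

Now I set down what one would expect from these structures alone. The forecaster reasoned that C1 would be the electrophilic end of the carbonyl and O6 the nucleophilic end. The forecaster expected that the carbon-carbon bond would form ahead of the carbon-oxygen bond. It reasoned that the barrier would depend on how well the terminus attacking C1 was activated. The forecaster thought that bromine on C4 would act as a weak lone-pair donor and would build nucleophilic character at C9 rather than at C2. The meta paths should pair that terminus with C1 and should sit below the para paths. The para paths would put C1 on the less activated C2, a mismatch that should raise the barrier. The forecaster reasoned that the ester oxygens could fold back over the diene in the endo arrangement and would give attractive contacts. It expected that endo would lie slightly below exo within each regiochemistry. It judged that the regiochemical split should be larger than the endo-exo split.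

The setting, unless another is named: electronic energy, ωB97M-V/def2-TZVP//B3LYP-D3(BJ)/def2-SVP, the gas phase, with a barrier measured from the separated molecules. As for the four barriers, the blind forecast that the barriers would rise in the order the endo meta path, the exo meta path, the endo para path and the exo para path holds as far as the calculation tells them apart: in rising order of the barrier in electronic energy above the separated molecules at ωB97M-V/def2-TZVP//B3LYP-D3(BJ)/def2-SVP in the gas phase: the endo meta path, 22.9 kcal/mol; the exo meta path, 24.6 kcal/mol, and the endo para path, 24.7 kcal/mol, about the same; the exo para path, 26.1 kcal/mol.

Now I follow each path to its saddle point. The reacting atoms form a ring of six atoms on each path. The bond orders are of Wiberg's kind, in the IAO basis and the charges are IAO charges, at B3LYP-D3(BJ)/def2-SVP. I ask how far the new bonds have come, and I take the exo para path. C2-C1 has covered 48% of the way to its product bond order at the transition state of the exo para path, and C9-O6 has covered 38% of the way to its product bond order. The endo para path comes next. C2-C1 has covered 46% of the way to its product bond order at the transition state of the endo para path, and C9-O6 has covered 38% of the way to its product bond order. I turn to the exo meta path. C9-C1 has covered 46% of the way to its product bond order at the transition state of the exo meta path, and C2-O6 has covered 35% of the way to its product bond order. The endo meta path remains. C9-C1 has covered 47% of the way to its product bond order at the transition state of the endo meta path, and C2-O6 has covered 35% of the way to its product bond order. I place all of this on the path as a whole: the transition state is central in all four paths.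

Now the charges at those saddle points, carbonyl atoms and then diene termini. I note 0.14 e on C1 at the transition state of the exo para path and -0.43 e on O6. The termini there carry -0.29 e on C2 and -0.13 e on C9. Turning to the endo para path, I note 0.16 e on C1 at the transition state of the endo para path and -0.43 e on O6. Its termini carry -0.28 e on C2 and -0.14 e on C9. The exo meta path shows 0.16 e on C1 at the transition state of the exo meta path and -0.44 e on O6. Its termini carry -0.31 e on C9 and -0.12 e on C2. The endo meta path shows 0.16 e on C1 at the transition state of the endo meta path and -0.45 e on O6. Its termini carry -0.30 e on C9 and -0.13 e on C2.

I move on to the products. For these the calculation gives a reaction energy of -28.9 kcal/mol in electronic energy between the separate, relaxed molecules of the two sides at ωB97M-V/def2-TZVP//B3LYP-D3(BJ)/def2-SVP in the gas phase on the exo para path. Next stands a reaction energy of -30.0 kcal/mol in electronic energy between the separate, relaxed molecules of the two sides at ωB97M-V/def2-TZVP//B3LYP-D3(BJ)/def2-SVP in the gas phase on the endo para path. Then comes a reaction energy of -29.3 kcal/mol in electronic energy between the separate, relaxed molecules of the two sides at ωB97M-V/def2-TZVP//B3LYP-D3(BJ)/def2-SVP in the gas phase on the exo meta path. The fourth is a reaction energy of -29.3 kcal/mol in electronic energy between the separate, relaxed molecules of the two sides at ωB97M-V/def2-TZVP//B3LYP-D3(BJ)/def2-SVP in the gas phase on the endo meta path.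

Back to the saddle points, where I commit to the comparisons one pair at a time. Across the four paths I note a range of 3.2 kcal/mol between the lowest and the highest value of the barrier in electronic energy above the separated molecules at ωB97M-V/def2-TZVP//B3LYP-D3(BJ)/def2-SVP in the gas phase in the series. I compare exo para with endo meta. The barrier in electronic energy above the separated molecules at ωB97M-V/def2-TZVP//B3LYP-D3(BJ)/def2-SVP in the gas phase of the endo meta path lies 3.2 kcal/mol below that of the exo para path. I compare the two endo paths. The barrier in electronic energy above the separated molecules at ωB97M-V/def2-TZVP//B3LYP-D3(BJ)/def2-SVP in the gas phase of the endo para path lies 1.8 kcal/mol above that of the endo meta path. Now the pair that makes the same bonds on the meta route. The endo meta path is favoured over the exo meta path, of the paths computed, and the barrier in electronic energy above the separated molecules at ωB97M-V/def2-TZVP//B3LYP-D3(BJ)/def2-SVP in the gas phase of the exo meta path lies 1.7 kcal/mol above that of the endo meta path.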